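Note for later, groups read off the drawing: `CS[C:7](=[S:8])[O:2][C@:4](C)(C(C)=O)[CH3:6]>>CS[C:7]([SH:8])=[O:2].CC(=O)[C:4](C)=[CH2:6]`.

The step drawn here, read from left to right, is a Chugaev elimination.

Start at C4. It carries four substituents and no hydrogen: O2, C6, a further methyl group and an acetyl group, whose carbonyl carbon is bonded straight to C4. C6 is itself a methyl group, with H6 as one of its three hydrogens. O2 is the link between C4 and C7. C7 is a thiocarbonyl carbon: it bears O2, a double bond to S8 and a methylthio group. S8 is terminal, bonded to C7 alone and carrying no hydrogen. Nothing in the drawing is charged, and the left side is one neutral molecule.

Six atoms do the reacting: H6, S8, C7, O2, C4 and C6. The methylthio group, the acetyl group and the unlabelled methyl on C4 are bystanders in the drawing: none of their bonds stands among the changes.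

Now the changes, each with what it leaves behind. C4-O2 breaks, and this is the one break that separates the skeleton, giving two molecules on the right. H6-C6 breaks and H6-S8 forms, and S8 is now a thiol sulfur. C7-S8 drops to a single bond. O2-C7 rises to a double bond, and C7 is now a carbonyl carbon bearing the thiol sulfur and the methylthio group. C6-C4 rises to a double bond, and C6 is now a methylene end on a carbon that keeps its methyl and acetyl groups, with the ketone intact. At the saddle point the six reacting atoms form a ring, with the acetyl carbonyl group s-cis to the forming C6-C4 double bond.

Both barriers count from the reactant at its lowest located minimum, at B3LYP-D3(BJ)/def2-SVP, with geometries and harmonic frequencies of that level, as an ideal gas at 298.15 K and 1 atm; in this class one molecule passes through the saddle point. Added here are the changes in zero-point energy and thermal enthalpy and the entropy term, which is minus the temperature times the change in entropy. 29.7 kcal/mol in electronic energy, 26.5 kcal/mol in free energy: a correction of -3.2 kcal/mol. Over 109 counted reactions of the class: a median of -4.8 kcal/mol, -5.9 kcal/mol to -3.2 kcal/mol for four in five; here it lies at the upper end of that range. Taking 4.8 kcal/mol off the electronic barrier of each of these reactions gave the one in free energy to within 1.6 kcal/mol in at least four cases in five: the margin to keep. For this reaction the median correction gives 24.9 kcal/mol, the computed barrier 26.5 kcal/mol: a gap of 1.6 kcal/mol, inside the margin. On the same geometries the more reliable ωB97M-V/def2-TZVP gives this step an electronic barrier of 37.7 kcal/mol.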